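`C[O:2][C:8](C)(C)[C@H:5](O)[C:3](N)=O`

I start with what is drawn. C8 carries two methyl groups and the methoxy oxygen O2. Its neighbour C5 carries a hydroxyl group, a hydrogen and the amide carbon C3. C3 holds the amide nitrogen and the carbonyl oxygen. Neither side has a ring or a formal charge. The reaction is `C[O:2][C:8](C)(C)[C@H:5](O)[C:3](N)=O>>C[O:2][C@H:5](O)[C:8](C)(C)[C:3](N)=O`.

I compare the two sides. Two bonds break: C5-C3 and C8-O2. Two bonds form: C8-C3 and C5-O2. So the methoxy group and the amide group trade places between C5 and C8.

What would one expect from these structures? The forecaster reasoned that a double shift in a neutral molecule with no catalyst would be costly. It reasoned that the bridging contacts would cost energy and that the gas phase would offer no help with partial charges. Some relief might come from the groups. The oxygen could bridge through its lone pairs. The hydroxyl on C5 and the two methyl groups on C8 should ease any carbocation character. The forecaster concluded that this help would fall short of the price of the two shifts. The forecaster argued that C8-O2 should loosen ahead of C5-C3 because the oxygen could bridge both carbons while pulling away from C8. The transition state should lie roughly midway with both shifts partly advanced. The forecaster inferred that the oxygen bridge would largely form before the carbon bridge, so the path should run in two stages.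

Now I turn to the calculation. It has the reacting atoms in a ring of four atoms at the transition state. Unless something else is named, an energy here is an electronic energy at B3LYP-D3(BJ)/def2-SVP in the gas phase, and a barrier is counted from the minimum at the reactant end of the path. Charges are IAO charges and bond orders are Wiberg bond orders in the IAO basis.

I watch C8-O2 and C5-C3 now. 25% into the stretch of the path in which the bonds change, the electronic energy at B3LYP-D3(BJ)/def2-SVP in the gas phase stands at 68.5 kcal/mol above the minimum at the reactant end of the path; C8-C3 is 2.43 Å long (bond order 0.05), C5-O2 is 2.37 Å long (0.03), C5-C3 is 1.99 Å long (0.60), C8-O2 is 1.95 Å long (0.58).

Where does the transition state lie? The transition state lies at 45% of the stretch of the path in which the bonds change. The blind forecast that the transition state would be central holds: the four forming and breaking bonds have made 48% of their change in bond order at the transition state, on average: by that measure (under 40% early, over 60% late) it is central; where it lies on the way, in per cent of the stretch, is another measure.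

How high is that saddle? The calculation gives it a 98.3 kcal/mol barrier in electronic energy above the minimum at the reactant end of the path at ωB97M-V/def2-TZVP//B3LYP-D3(BJ)/def2-SVP in the gas phase. The path itself comes with an 89.7 kcal/mol barrier in electronic energy above the minimum at the reactant end of the path at B3LYP-D3(BJ)/def2-SVP in the gas phase. The blind forecast of 58.0 kcal/mol for the barrier in electronic energy above the minimum at the reactant end of the path at B3LYP-D3(BJ)/def2-SVP in the gas phase was 31.7 kcal/mol too low.

Do the bonds change together or one after the other? Along the path C8-O2 changes before C8-C3, and along the path C5-C3 changes before C5-O2. On the two breaking bonds: the blind forecast that C8-O2 would change before C5-C3 along the path stays open: the calculation does not settle it. The forecast that the path would run in two stages does not hold: along the path the bonds change in one stage.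

I turn to the forming bonds, C8-C3 and C5-O2. 76% into the stretch of the path in which the bonds change, the electronic energy at B3LYP-D3(BJ)/def2-SVP in the gas phase stands at 48.7 kcal/mol above the minimum at the reactant end of the path; C8-C3 is 1.88 Å long (bond order 0.74), C5-O2 is 1.86 Å long (0.64), C5-C3 is 2.48 Å long (0.02), C8-O2 is 2.40 Å long (0.02).

The point at 76% of that stretch is not the path's end: its energy stands 58.0 kcal/mol above the minimum at the product end of the path. The overall balance is a -9.3 kcal/mol reaction energy in electronic energy between the minima at the two ends of the path at B3LYP-D3(BJ)/def2-SVP in the gas phase.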